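`[Pd+:4]<-1<-2(<-[CH2:2]=[CH2:5]1)([c:6]1ncc(C(OCCCCCCC)=O)nc1)<-[P:3](CC[P:1]2(C(C)C)C(C)C)(C(C)C)C(C)C`

Next to the metal sit an alkene, C2-C5, a pyrazine ring bonded through C6, and the phosphorus atoms P1 and P3, and those groups answer your question of what this palladium step does. Here is the step from start to end: `[Pd+:4]<-1<-2(<-[CH2:2]=[CH2:5]1)([c:6]1ncc(C(OCCCCCCC)=O)nc1)<-[P:3](CC[P:1]2(C(C)C)C(C)C)(C(C)C)C(C)C>>[Pd+:4]1<-2<-3(<-[P:1](C(C)C)(C(C)C)CC[P:3]3(C(C)C)C(C)C)<-[cH]3[c:6]2([CH2:5][CH2:2]1)ncc(C(OCCCCCCC)=O)n3`. Both geometries and energies were obtained with OrbMol v2 (a neural network potential). An arrow in the drawing shows a ligand atom that lends electrons to the metal, and neighbouring carbons with arrows are held side-on as one unit. At the start Pd4 bears bis(diisopropylphosphino)ethane. The pyrazine ring also carries a heptyl ester, and the same ester appears in the end drawing. The whole holds a single positive charge, and no counterion was included.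

Now compare the atoms in the end drawing. There C5 is bonded to C6 and to C2, C2 is bonded to Pd4, and the former alkene has become a chain of methylene groups joining the ring to the metal. The change drawn is an insertion of an alkene into a bond between cationic palladium and an aryl carbon. In the drawing C6-C5 forms while Pd4-C5 breaks and Pd4-C6 loosens.

The drawing leaves some matters open. Which groups stand across the metal from each other? At the start C6 stands across Pd4 from P1, at the end C2 from P3; forms with the ligands rearranged were not computed. How does the alkene lie in the starting complex? At the start the alkene already lies in the plane of the other ligands, and the cost of turning it from an upright form is not counted. And where does the pyrazine ring go once the new carbon-carbon bond is made? The ring that moved stays on Pd4 at the end, side-on through C6 and its neighbour.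

Let us follow the shape through the three points, beginning with the forming bond. Before the step C6-C5 is 2.65 Å, at the saddle point 1.98 Å, after the step 1.52 Å. C2-C5 is 1.36 Å before the step, 1.43 Å in the transition state and 1.53 Å after the step. On the metal, watch the bonds to the carbons. Before the step Pd4-C5 is 2.32 Å, at the transition state 2.29 Å, after the step 2.69 Å. Pd4-C6 goes from 2.05 Å before the step to 2.14 Å at the transition state, and Pd4-C2 is 2.10 Å in the transition structure and 2.06 Å after the step. Then turn to the phosphorus ligand. Pd4-P1 is 2.37 Å before the step, 2.29 Å at the saddle point and 2.23 Å after the step. Pd4-P3 measures 2.35 Å at the transition state, against 2.29 Å before the step and 2.38 Å after the step, and before the step the angle P1-Pd4-P3 is 86°, at the transition state 86°, after the step 89°.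

Those are the geometries, and the energies come next. OrbMol v2 imitates ωB97M-V/def2-TZVPD, and a small network trained at this level on similar steps corrected the electronic energies. With that settled, here is the profile. The zero is the starting minimum, in gas-phase electronic energy. The path passes through a saddle point 11.2 kcal/mol above the start. The barrier rests on a single initial conformer. Counted from the start, the final form is 13.7 kcal/mol lower. The end complex faces an activation barrier of 24.9 kcal/mol for the way back.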